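How high is the barrier in front of this one ring closure?

The step as drawn is `[CH2:6]=[CH:4]COc1[c:8]c(CNC(=O)c2ccc(Oc3ccc(Cl)cc3)cc2)ccc1C(C)(C)CO>>c1(CNC(=O)c2ccc(cc2)Oc2ccc(Cl)cc2)ccc(C(CO)(C)C)c2[c:8]1[C@H:4](CO2)[CH2:6]`.

In kind, the step is an attack of an aryl radical on an allyl group that makes a five-membered ring.

Which bonds have to change? C4-C8 forms, and this new bond closes the ring. C6-C4, the double bond of the allyl group, drops to a single bond. The drawn product carries its unpaired electron on C6, in a methylene group attached to C4.

What sits around the reacting atoms? C8, the radical carbon of the benzene ring, has two ring neighbours. One carries the oxygen of the allyl group. The other carries the methylene group of the amide side chain. On the allyl side, C4 is the inner alkene carbon, bonded to the methylene group on oxygen, and C6 is the terminal carbon.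

How long are the two bonds in each picture? The allyl double bond shows a C6-C4 separation of 1.32 Å in the path's first minimum. The forming bond shows C4-C8 of length 2.30 Å at the saddle point, beside C6-C4 of length 1.35 Å at the saddle. The closed ring carries a C4-C8 distance of 1.53 Å at the product end, beside a C6-C4 length of 1.48 Å at the product end of the path.

What does this geometry cost in energy? For the energies, counting starts at the starting minimum, with gas-phase electronic energy. A neural network potential named OrbMol v2 produced both energies and geometries. Closing the ring costs a 3.4 kcal/mol barrier. The path began from a single initial conformer.

And where does the step end? The calculation places it at a -33.6 kcal/mol reaction energy, from the first minimum to the last. The potential was built to copy ωB97M-V in def2-TZVPD.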